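`[C@H]1([O:6][c:3]2[c:7](-[c:5]3[c:8](cc(c[cH:1]3)Cl)[Cl:10])[cH:9]c(F)cc2C1)CNC`

This molecule has two benzene rings joined by a single bond, and one of them is fused to a five-membered ring holding O6, which carries a methylaminomethyl group: `[C@H]1([O:6][c:3]2[c:7](-[c:5]3[c:8](cc(c[cH:1]3)Cl)[Cl:10])[cH:9]c(F)cc2C1)CNC`. The moving part is the bond C5-C7, and a student asks how much energy it takes to turn one ring past the other about it. No bond forms or breaks: this is the passage of two joined aromatic rings through a common plane. Next to the axis, C3 belongs to a fused ring, C9 bears a hydrogen, C8 bears a chlorine and C1 bears a hydrogen. Going through the plane brings C8 past C9 and C1 past C3. OrbMol v2 (a neural network potential) provided the structures and energies.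

The forecaster had only the drawing and the motion to go on. It reasoned that Cl10, with some help from O6, crowded the axis, leaving the rings well twisted at the start, with conjugation too weak to pull them much toward a plane. It took the path to run through the easier of the two flat forms, with Cl10 pushing against H9 and H1 meeting O6, and the two large groups kept on opposite sides. The chlorine-hydrogen clash looked to it like the main cost, forcing the exocyclic bonds and the central bond angles to splay. The hydrogen-oxygen contact seemed to add little, as the five-membered ring tilted O6 away from the biaryl bond and the polarised H1 was mildly drawn to the oxygen lone pairs. It thought the fluorine beside C9 buttressed H9 and added a little, while regained conjugation in the flat form offset part of the strain. Overall, it committed to a barrier low enough for the rings to turn freely.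

Here is what the calculation found. The zero is the starting minimum, in gas-phase electronic energy, unless said otherwise. The path climbs to a saddle point 8.9 kcal/mol above the start in electronic energy. The path was traced from one starting conformer. On the barrier in electronic energy the forecaster said 10.5 kcal/mol, which is 1.6 kcal/mol too high. The calculation also gives 9.9 kcal/mol as the free energy of activation at 298 K (low modes treated after Grimme). The end lies at 0.2 kcal/mol in electronic energy against the start, which counts as level. The free energy of the step at 298 K comes to 0.1 kcal/mol. The potential was trained to match ωB97M-V/def2-TZVPD.

Now follow the geometry along the turn. The angle between the two ring planes reads 0° in the transition structure, against about 55° before the turn and about 60° after the turn. For the twist at the start the guess stood at 59°, about 4° too wide. The torsion angle C8-C5-C7-C3 measures 180° at the transition state. On the edge where C8 faces C9, the closest contact at the transition state is Cl10···H9 at 2.26 Å. Where C1 passes C3, the nearest approach is H1···O6 at 1.93 Å. C5-C7 comes to 1.50 Å at the transition state, against 1.48 Å before the turn and 1.48 Å after the turn. The angle C5-C7-C9 is 122° before the turn, 123° in the transition structure and 122° after the turn. The passage with C8 facing C3 was not computed.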